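What exactly does "the barrier" of this step mean, when I keep meeting several numbers for one and the same saddle point?

Good question, and the place to begin is the drawing, not the numbers. Here is the reaction: `CC(C)C(C)(C)[C:4]#[CH:2].C[B:5](Cl)[Cl:1]>>CC(C)C(C)(C)/[C:4](=[CH:2]/[Cl:1])[B:5](C)Cl`. Look at the alkyne in it. C2 is the terminal carbon and carries one hydrogen. C4 carries a quaternary carbon, and that carbon bears two methyl groups and an isopropyl group. Now look at the other molecule. Boron B5 carries a methyl group and two chlorines, and one of those chlorines is Cl1.

Read across the arrow and compare the two sides. C4-B5 forms. C2-Cl1 forms. B5-Cl1 breaks. In the product, C4 and C2 are joined by a double bond, and boron keeps its methyl group and its other chlorine.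

As drawn, from left to right, this step is a haloboration of an alkyne, boron and the halogen adding to one side over four centres.

A barrier is a difference between two energies, so every barrier needs a top and a zero. Throughout this answer the top is one saddle point. That leaves some open questions. How high does this saddle point stand? How much does that height move when the level of theory changes and the structures stay fixed? How much does it move when the medium changes?

We need one convention to start from: what follows is electronic energy at ωB97M-V/def2-TZVP on geometries from B3LYP-D3(BJ)/def2-SVP in the gas phase, with each barrier counted from the separated molecules, wherever nothing else is named. For this step, the calculation finds a barrier that comes to 19.1 kcal/mol above the separated molecules, in electronic energy at ωB97M-V/def2-TZVP//B3LYP-D3(BJ)/def2-SVP in the gas phase.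

Now for the level of theory. Level after level on the same structures (the saddle point and the minima on both sides, from B3LYP-D3(BJ)/def2-SVP), the barrier in electronic energy above the separated molecules in the gas phase reads 15.2 kcal/mol at B3LYP-D3(BJ)/def2-SVP, 12.2 kcal/mol at PBE0-D3(BJ)/def2-SVP, 17.2 kcal/mol at ωB97X-D/def2-SVP and 19.1 kcal/mol at ωB97M-V/def2-TZVP.

Next, take the level that supplied the geometries as the reference and look at each shift from it. In one direction, going from B3LYP-D3(BJ)/def2-SVP to PBE0-D3(BJ)/def2-SVP//B3LYP-D3(BJ)/def2-SVP, in electronic energy in the gas phase, lowers the barrier, counted from the separated molecules, by 3.0 kcal/mol. In the other direction, going from B3LYP-D3(BJ)/def2-SVP to ωB97X-D/def2-SVP//B3LYP-D3(BJ)/def2-SVP, in electronic energy in the gas phase, raises the barrier, counted from the separated molecules, by 2.0 kcal/mol.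

The medium comes last, with two solvents and two continuum models for each. Start with the first solvent. At B3LYP-D3(BJ)/def2-SVP, in electronic energy, a conductor-like polarizable continuum model of acetonitrile in place of the gas phase lowers the barrier, counted from the separated molecules, by 2.4 kcal/mol. Beside that stands its second model: at B3LYP-D3(BJ)/def2-SVP, in electronic energy, the SMD (solvation model based on density) continuum model of acetonitrile in place of the gas phase lowers the barrier, counted from the separated molecules, by 2.1 kcal/mol. Then comes the other solvent. At B3LYP-D3(BJ)/def2-SVP, in electronic energy, a conductor-like polarizable continuum model of toluene in place of the gas phase lowers the barrier, counted from the separated molecules, by 1.2 kcal/mol. Its second model completes the set: at B3LYP-D3(BJ)/def2-SVP, in electronic energy, the SMD (solvation model based on density) continuum model of toluene in place of the gas phase moves the barrier, counted from the separated molecules, by 0.7 kcal/mol: the two values count as about the same.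

Where does the step lead, once the chlorine sits on C2 and boron sits on C4?

The path has a reaction energy of -6.0 kcal/mol between the minima at the two ends of the path, in electronic energy at B3LYP-D3(BJ)/def2-SVP in the gas phase.

It also has a reaction energy of -4.8 kcal/mol between the minima at the two ends of the path, in electronic energy at ωB97M-V/def2-TZVP//B3LYP-D3(BJ)/def2-SVP in the gas phase.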